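Notes on `O=C(c1cc[c:4](-[c:9]2[n:2][o:6][c:8](=O)[o:3]2)s1)C(F)(F)F>>O=C(c1cc[c:4]([N:2]=[C:9]=[O:3])s1)C(F)(F)F.O=[C:8]=[O:6]`: C4-N2 has to form, while C4-C9, N2-O6 and C8-O3 have to break. That makes one new bond and three broken ones.

The step drawn here, read from left to right, is a loss of carbon dioxide from a dioxazolone to an isocyanate (the Lossen type).

Reading the left side: C9, N2, O6, C8 and O3 make up a five-membered ring. C9 is bonded to C4 of the sulfur ring, and C8 carries a carbonyl oxygen outside the ring. The trifluoroacetyl group stands on the other carbon next to sulfur, and it is drawn alike on both sides. Reading the right side: N2 is bonded to C4, C9 is the middle carbon of the isocyanate, between N2 and O3, and C8 leaves with O6 and its carbonyl oxygen as carbon dioxide. C9-O3 rises to a double bond, and O6-C8 rises to a double bond as well.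

What I want to pin down for this step: how high is the saddle point, how much energy lies between the two sides, and how far do those numbers differ from level to level?

The saddle point and the minima on both sides were optimised at B3LYP-D3(BJ)/def2-SVP in the gas phase. That is the geometry's own level, and every other level in these notes is a single point on those geometries. Ground rule for the energies: unless something else is named, an energy here is an electronic energy at B3LYP-D3(BJ)/def2-SVP in the gas phase and a barrier is counted from the reactant at its lowest located minimum.

For the step as drawn, the calculation finds a barrier that comes to 41.2 kcal/mol in electronic energy above the reactant at its lowest located minimum at B3LYP-D3(BJ)/def2-SVP in the gas phase. Between the two sides it has a reaction energy that comes to -43.1 kcal/mol in electronic energy between the separate, relaxed molecules of the two sides at B3LYP-D3(BJ)/def2-SVP in the gas phase.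

What happens to these numbers when only the basis set is swapped? Same functional, other basis set: this single point gives a barrier that comes to 40.5 kcal/mol in electronic energy above the reactant at its lowest located minimum at B3LYP-D3(BJ)/6-31G(d)//B3LYP-D3(BJ)/def2-SVP in the gas phase. For the two sides it gives a reaction energy that comes to -37.9 kcal/mol in electronic energy between the separate, relaxed molecules of the two sides at B3LYP-D3(BJ)/6-31G(d)//B3LYP-D3(BJ)/def2-SVP in the gas phase. Going from B3LYP-D3(BJ)/def2-SVP to B3LYP-D3(BJ)/6-31G(d)//B3LYP-D3(BJ)/def2-SVP, in electronic energy in the gas phase, moves the barrier, counted from the reactant at its lowest located minimum, by 0.7 kcal/mol: the two values count as about the same.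

Now the other functional, on the basis set just used: here the step comes with a barrier that comes to 51.1 kcal/mol in electronic energy above the reactant at its lowest located minimum at M06-2X/6-31G(d)//B3LYP-D3(BJ)/def2-SVP in the gas phase. The two sides are separated by a reaction energy that comes to -34.0 kcal/mol in electronic energy between the separate, relaxed molecules of the two sides at M06-2X/6-31G(d)//B3LYP-D3(BJ)/def2-SVP in the gas phase. Going from B3LYP-D3(BJ)/def2-SVP to M06-2X/6-31G(d)//B3LYP-D3(BJ)/def2-SVP, in electronic energy in the gas phase, raises the barrier, counted from the reactant at its lowest located minimum, by 9.9 kcal/mol.

Last, that same functional with the remaining basis set: the saddle point now has a barrier that comes to 48.4 kcal/mol in electronic energy above the reactant at its lowest located minimum at M06-2X/def2-TZVP//B3LYP-D3(BJ)/def2-SVP in the gas phase. On the reaction side there is a reaction energy that comes to -41.1 kcal/mol in electronic energy between the separate, relaxed molecules of the two sides at M06-2X/def2-TZVP//B3LYP-D3(BJ)/def2-SVP in the gas phase. Going from B3LYP-D3(BJ)/def2-SVP to M06-2X/def2-TZVP//B3LYP-D3(BJ)/def2-SVP, in electronic energy in the gas phase, raises the barrier, counted from the reactant at its lowest located minimum, by 7.2 kcal/mol.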